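How high is the barrier of this step, when one saddle point seems to carry so many different numbers?

Let us begin with the groups that sit around the reacting atoms in `CC(=O)C[S:3]C.CCC[CH2:6][Cl:1]>>CCC[CH2:6][S@+:3](C)CC(C)=O.[Cl-:1]`. S3 carries a methyl group and a methylene group, and that methylene leads on to a ketone carbonyl. C6 is the end carbon of an unbranched butyl chain and carries Cl1. The new bond is S3-C6, and C6-Cl1 breaks. On the right S3 has three carbon neighbours and a positive charge, and Cl1 stands apart as a chloride anion.

As drawn, from left to right, this step is a bimolecular alkylation of a sulfide by an alkyl halide to a sulfonium salt.

The forecaster reasoned that the ketone carbonyl would withdraw electron density from S3 and make this sulfur a slightly weaker nucleophile. That should nudge the barrier upward a little. The forecaster thought that backside approach at the primary carbon C6 would be easy. The forecaster judged chloride a fair leaving group. The forecaster concluded that the barrier should be typical of sulfide attack on a primary alkyl chloride. For the end of the step, the forecaster reasoned that forming ions from neutral molecules with loss of a strong carbon-chlorine bond should leave the step endothermic in electronic energy.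

Now to the numbers. First the convention: barriers are counted from the separated molecules; unless something else is named they are given in electronic energy, in a conductor-like polarizable continuum model of acetonitrile, at ωB97M-V/def2-TZVP//B3LYP-D3(BJ)/ma-def2-SVP (with p functions on hydrogen); the geometries were optimised in that medium too. The calculation finds a 23.5 kcal/mol barrier in electronic energy above the separated molecules at ωB97M-V/def2-TZVP//B3LYP-D3(BJ)/ma-def2-SVP (with p functions on hydrogen) in a conductor-like polarizable continuum model of acetonitrile. On the height of the climb: the blind forecast of 26.0 kcal/mol for the barrier in electronic energy above the separated molecules at ωB97M-V/def2-TZVP//B3LYP-D3(BJ)/ma-def2-SVP (with p functions on hydrogen) in a conductor-like polarizable continuum model of acetonitrile lies 2.5 kcal/mol over the calculated value.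

Now take the same saddle point through the kinds of energy, starting from that bare electronic energy. With zero-point energy included, the calculation arrives at a 23.3 kcal/mol barrier in electronic energy with zero-point energy above the separated molecules at ωB97M-V/def2-TZVP//B3LYP-D3(BJ)/ma-def2-SVP (with p functions on hydrogen) in a conductor-like polarizable continuum model of acetonitrile. The enthalpy of activation is the heat content of the saddle point minus that of the starting molecules, with zero-point and thermal energy included, at constant pressure. For this step the enthalpy term comes out as a 23.7 kcal/mol barrier in enthalpy above the separated molecules at ωB97M-V/def2-TZVP//B3LYP-D3(BJ)/ma-def2-SVP (with p functions on hydrogen) in a conductor-like polarizable continuum model of acetonitrile. Free energy is the next kind, and here the step has a 33.9 kcal/mol barrier in free energy (harmonic, 1 atm) above the separated molecules at ωB97M-V/def2-TZVP//B3LYP-D3(BJ)/ma-def2-SVP (with p functions on hydrogen) in a conductor-like polarizable continuum model of acetonitrile. The treatment of the low modes is a further choice, and it gives a 35.6 kcal/mol barrier in free energy (low modes after Grimme, 1 atm) above the separated molecules at ωB97M-V/def2-TZVP//B3LYP-D3(BJ)/ma-def2-SVP (with p functions on hydrogen) in a conductor-like polarizable continuum model of acetonitrile. The standard state is the remaining choice, with a 32.0 kcal/mol barrier in free energy (harmonic, 1 M) above the separated molecules at ωB97M-V/def2-TZVP//B3LYP-D3(BJ)/ma-def2-SVP (with p functions on hydrogen) in a conductor-like polarizable continuum model of acetonitrile and a 33.7 kcal/mol barrier in free energy (low modes after Grimme, 1 M) above the separated molecules at ωB97M-V/def2-TZVP//B3LYP-D3(BJ)/ma-def2-SVP (with p functions on hydrogen) in a conductor-like polarizable continuum model of acetonitrile.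

So far every count began at the separated molecules. The two partners can also sit together in a complex at the reactant end of the path, and that minimum is a starting point of its own. Counted from there, the step has a 26.4 kcal/mol barrier in electronic energy above the complex of the two partners at ωB97M-V/def2-TZVP//B3LYP-D3(BJ)/ma-def2-SVP (with p functions on hydrogen) in a conductor-like polarizable continuum model of acetonitrile. The same complex, with the low modes treated as before, gives a 26.0 kcal/mol barrier in free energy (low modes after Grimme, 1 atm) above the complex of the two partners at ωB97M-V/def2-TZVP//B3LYP-D3(BJ)/ma-def2-SVP (with p functions on hydrogen) in a conductor-like polarizable continuum model of acetonitrile. Counted from the complex of the two partners the barrier in electronic energy at B3LYP-D3(BJ)/ma-def2-SVP (with p functions on hydrogen) in a conductor-like polarizable continuum model of acetonitrile is 4.0 kcal/mol higher than counted from the separated molecules. One caution: in a basis of this size each partner borrows the other's basis functions once the two are close, which lowers the complex and the transition state by a few kcal/mol against the separated molecules (basis-set superposition).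

Where does the step lead? The path has a reaction energy of -0.2 kcal/mol in electronic energy between the minima at the two ends of the path at ωB97M-V/def2-TZVP//B3LYP-D3(BJ)/ma-def2-SVP (with p functions on hydrogen) in a conductor-like polarizable continuum model of acetonitrile. The same path shows a reaction energy of -4.1 kcal/mol in electronic energy between the minima at the two ends of the path at B3LYP-D3(BJ)/ma-def2-SVP (with p functions on hydrogen) in a conductor-like polarizable continuum model of acetonitrile. The step ends with a reaction energy of 2.5 kcal/mol in electronic energy between the separate, relaxed molecules of the two sides at ωB97M-V/def2-TZVP//B3LYP-D3(BJ)/ma-def2-SVP (with p functions on hydrogen) in a conductor-like polarizable continuum model of acetonitrile. The blind forecast of 4.0 kcal/mol for the reaction energy in electronic energy between the separate, relaxed molecules of the two sides at ωB97M-V/def2-TZVP//B3LYP-D3(BJ)/ma-def2-SVP (with p functions on hydrogen) in a conductor-like polarizable continuum model of acetonitrile lies 1.5 kcal/mol over the calculated value and counts as a hit.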